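`C[S@:4](=O)[O:6][CH2:8][C:5]#[C:1]C1CCCC1`

C1-S4 forms and C8-O6 breaks in the reaction `C[S@:4](=O)[O:6][CH2:8][C:5]#[C:1]C1CCCC1>>C[S@:4](=O)(=[O:6])[C:1](C1CCCC1)=[C:5]=[CH2:8]`. The step drawn here, read from left to right, is a [2,3] rearrangement of a propargyl sulfinate to an allenyl sulfone. The reactant `C[S@:4](=O)[O:6][CH2:8][C:5]#[C:1]C1CCCC1` has S4 bonded to a methyl group, a doubly bonded oxygen and O6. O6 links S4 to the methylene carbon C8. C8 is attached to C5, and C5 is triple-bonded to C1, the alkyne carbon that carries the cyclopentyl group. In the product `[CH2:8]=[C:5]=[C:1](C1CCCC1)[S:4](C)(=O)=[O:6]`, S4 holds the methyl group, C1 and two doubly bonded oxygens, one of which is O6. C1 bears S4 and the cyclopentyl group, and C8 is a terminal methylene carbon with its two hydrogens. The new sulfur-carbon link joins S4 to the carbon at the far end of the alkyne from C8. C5-C8 rises to a double bond, O6-S4 rises to a double bond, and C1-C5 is a double bond in the product. At the saddle point, S4, O6, C8, C5 and C1 form a ring of five atoms. As its zero a barrier has the reactant at its lowest located minimum; the barriers told here are electronic energies, all at B3LYP-D3(BJ)/def2-SVP; nothing was optimised in a solvent model: the gas-phase geometries are kept, and the energy in such a model is computed on them as they are. In the gas phase this step's barrier is 33.6 kcal/mol; in a conductor-like polarizable continuum model of acetonitrile it is 31.8 kcal/mol, and the shift is -1.8 kcal/mol. With 79 steps of this class counted, the median shift of the barrier is -1.9 kcal/mol; eight of ten lie between -3.1 kcal/mol and -1.3 kcal/mol; this step, itself counted, lies within that span. For a further step that belongs to this class, to get the barrier in the conductor-like model of acetonitrile, take 1.9 kcal/mol off the one in the gas phase; the margin that goes with the estimate is 1.2 kcal/mol, the farthest that the span runs from its median; such a margin leaves the continuum model's own error aside; with 1.2 kcal/mol of margin on 1.9 kcal/mol, eight cases of ten share the sign of the shift, while its size runs from -3.1 kcal/mol to -1.3 kcal/mol. On the present step 33.6 kcal/mol less 1.9 kcal/mol comes out at 31.7 kcal/mol; computed in the conductor-like model of acetonitrile, the barrier is 31.8 kcal/mol; the two lie 0.1 kcal/mol apart, inside the margin; the barrier in the gas phase, left as it is, lies 1.8 kcal/mol from the value computed in the conductor-like model of acetonitrile.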